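`N[NH:7][CH2:1][NH:5][CH2:3]O`

Which bonds have to be made and broken among C1, C3, N5 and N7 in `N[NH:7][CH2:1][NH:5][CH2:3]O>>N[NH:7][CH2:3]O.[NH:5]=[CH2:1]`? What changes in this step is this: a carbon-nitrogen bond forms, two carbon-nitrogen bonds break and a carbon-nitrogen single bond becomes a double bond; the class of this step holds steps that start from one molecule, taken from a public data set and computed anew, that share one pattern of such changes with it. Membership goes by the changing bonds and by which of them share an atom, not by what else the molecule bears; the largest member has 10 non-hydrogen atoms.

What do you have at the start? You have one open chain of six non-hydrogen atoms, `N[NH:7][CH2:1][NH:5][CH2:3]O`, with no ring in it. What sits on each reacting atom? Read the chain from the left: an amino group stands on N7, which also carries one hydrogen and is joined to C1, a methylene carbon. C1 is joined to N5, which carries one hydrogen. N5 is joined to C3, another methylene carbon, and C3 bears the hydroxyl group. Where does C3 end up? C3-N5 breaks and C3-N7 forms. And what happens at C1? C1-N7 breaks, and C1-N5 rises to a double bond. At the saddle point of this step, C1, N5, C3 and N7 form a ring of four atoms. What comes out? You get two molecules: `N[NH:7][CH2:3]O`, where N7 now bears the hydroxymethyl group, and `[CH2:1]=[NH:5]`, an imine of C1 and N5 alone.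

Geometries from B3LYP-D3(BJ)/def2-SVP; on them electronic energies in the gas phase, barriers from the minimum at the reactant end of the path. The barrier of this step: 89.7 kcal/mol at B3LYP-D3(BJ)/def2-SVP; 91.2 kcal/mol at ωB97M-V/def2-TZVP; the move, +1.5 kcal/mol. The 162 steps of its class computed alike show +0.1 kcal/mol in the median for that change, eight of ten between -2.4 kcal/mol and +4.5 kcal/mol: this step lies inside that span. The class's median move is small, +0.1 kcal/mol, so it is the allowance that counts; take the barrier at B3LYP-D3(BJ)/def2-SVP of a next step computed alike and add the median of its class; the barrier at ωB97M-V/def2-TZVP should lie within 4.4 kcal/mol of that: it held in eight of ten or more of these steps. Left as it stands, this step's 89.7 kcal/mol at B3LYP-D3(BJ)/def2-SVP lies 1.5 kcal/mol from its barrier at ωB97M-V/def2-TZVP; the sum with the median, 89.8 kcal/mol, is 1.4 kcal/mol off, within the allowance. This step belongs to the 162 steps counted.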